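Bonds to make and break, read off `C[c:1]1[n:7][cH:6][n:3](C)[c:8]1O>>C[C:1]1(/[C:8](O)=[N:3]/C)[N:7]=[CH:6]1`: C1-C6 to make, N3-C6 to break. A carbon-carbon bond forms, an aromatic carbon-nitrogen bond breaks, two aromatic carbon-nitrogen bonds become double bonds, an aromatic carbon-carbon bond becomes a single bond and an aromatic carbon-nitrogen bond becomes a single bond: this step and the other members of its class, steps that start from one molecule, taken from two public data sets and computed anew, share this pattern of bonds. For the class it counts which bonds change and which of them share an atom, nothing else in the molecule; no member has more than 9 non-hydrogen atoms.

The reactant is a neutral imidazole, a five-membered ring running C1, N7, C6, N3, C8 and back to C1. Substituents, for later me: C1 bears a methyl group, C8 a hydroxyl group, N3 the second methyl group, C6 the one ring hydrogen, and N7 bears nothing beyond its two ring neighbours. C6 is the ring carbon bonded to both nitrogens. C1 and C6 are both bonded to N7, and they share no bond in the reactant.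

One molecule in, one molecule out. C1-C6 forms, and N3-C6 breaks, which opens the five-membered ring. C8-C1 drops to a single bond, and C1-N7 drops to a single bond as well. N3-C8 rises to a double bond, and C6-N7 rises to a double bond.

New in the product: a three-membered ring of C1, C6 and N7, an azirine. C1 now bears its methyl group and, outside that ring, C8; C6 bears the hydrogen. C8 is a chain carbon with the hydroxyl group and the double bond to N3, and N3 bears the methyl group.

Both barriers count from the minimum at the reactant end of the path, at B3LYP-D3(BJ)/def2-SVP, with geometries and harmonic frequencies of that level, as an ideal gas at 298.15 K and 1 atm; in this class one molecule passes through the saddle point. A Gibbs free energy of activation adds to the electronic barrier the changes in zero-point energy, thermal enthalpy and, times minus the temperature, entropy. This step's barrier is 99.8 kcal/mol in electronic energy and 97.5 kcal/mol in free energy: a correction of -2.3 kcal/mol. The class is counted over 51 steps: their median correction is -4.2 kcal/mol, and four in five of them fall between -5.1 kcal/mol and -3.2 kcal/mol; the step told here lies over that range. A margin of 1.0 kcal/mol around the electronic barrier less 4.2 kcal/mol took in at least four in five of these steps: keep it for a further step. The rule's answer for this step is 95.6 kcal/mol, the calculated barrier 97.5 kcal/mol; they part by 1.9 kcal/mol: outside the margin.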